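Read the groups around the reacting atoms straight off the drawing: `C[SiH:3](C)[C:5](c1ccncc1)=[O:4]>>C[SiH:3](C)[O:4][C:5]c1ccncc1`. The step drawn here, read from left to right, is a 1,2-shift of silicon from carbon to oxygen in an acylsilane.

On the left, Si3 carries two methyl groups and one hydrogen, and its fourth bond is to C5. C5 is the carbonyl carbon: it holds O4 by a double bond and has the ring as its third neighbour. The ring is a pyridine, six atoms with one nitrogen among them. It is joined to the carbonyl carbon through the ring carbon opposite the nitrogen. O4 has C5 as its one neighbour in this molecule.

On the right, O4 stands between Si3 and C5, and the dimethylsilyl group is attached to the molecule through oxygen. C5 has two bonds as drawn, one to O4 and one to the ring, and it bears no hydrogen. The product is a carbene, with a silyloxy group and the pyridine ring on the carbene carbon. The new bond is Si3-O4. Si3-C5 breaks. C5-O4 drops to a single bond.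

Only the level of the energy changes: the geometries are those of B3LYP-D3(BJ)/def2-SVP; electronic energies in the gas phase are used throughout; a reaction energy is the difference between the reactant and the product, each at its lowest located minimum. From M06-2X/def2-TZVP to ωB97M-V/def2-TZVP this step's reaction energy goes from 24.1 kcal/mol to 24.7 kcal/mol, a shift of +0.6 kcal/mol. For this class (105 counted steps), the median shift is +0.6 kcal/mol, with eight of ten between +0.3 kcal/mol and +0.8 kcal/mol; among those counted, this step lies inside that span. As to a further step of the class, the reaction energy at ωB97M-V/def2-TZVP is estimated as the one at M06-2X/def2-TZVP plus 0.6 kcal/mol, allowing 0.3 kcal/mol (how far the span above reaches from its median); the margin is on the shift between the two levels alone, not on how accurate either level is. Worked on this step, 24.1 kcal/mol plus 0.6 kcal/mol makes 24.7 kcal/mol: the value at ωB97M-V/def2-TZVP, to the tenth.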